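`CC(C)(C)[N+:6](=[CH2:8])[O-:5].N#C[C:4]#[C:2]C#N>>CC(C)(C)[N:6]1[CH2:8][C:4](C#N)=[C:2](C#N)[O:5]1`

`C=CC[N+:6](=[CH2:8])[O-:5].N#C[C:4]#[C:2]C#N>>C=CC[N:6]1[CH2:8][C:4](C#N)=[C:2](C#N)[O:5]1`

Taken from left to right as drawn, each of the two reactions is a 1,3-dipolar cycloaddition of a nitrone to an alkyne.

The single change between the two reactions is the group on N6: a tert-butyl group in the tert-butyl member, an allyl group in the allyl member. On the left-hand side of each reaction stand two separate molecules, the nitrone and the alkyne. In the nitrone, N6 carries a positive formal charge and is bonded to the methylene carbon C8 and to O5, which carries a negative formal charge. In the alkyne, C2 and C4 are the two triple-bonded carbons, each bearing a cyano group. On the right-hand side stands one molecule, a five-membered ring of N6, C8, C4, C2 and O5, with a formal charge on neither N6 nor O5. The right-hand side has two bonds that the left-hand side lacks: C8-C4 forms and O5-C2 forms. No bond is lost outright. C8-N6, double on the left, drops to a single bond, and C4-C2, triple on the left, is a double bond on the right. On both sides the changed group sits on N6, itself an atom whose bonds change: on the nitrogen of the nitrone on the left, on the ring nitrogen on the right.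

The same structures, those optimised in the gas phase, are used in both media; only the medium changes; the reaction energies stay electronic and at B3LYP-D3(BJ)/def2-SVP; right-hand side less left-hand side, taken between the separate, relaxed molecules of the two sides: that is either member's reaction energy; lower means more negative or less positive, and a lower member is named only where the two differ by more than 1.0 kcal/mol.

The tert-butyl member's reaction energy in the gas phase amounts to -48.0 kcal/mol, the allyl member's to -49.4 kcal/mol; the allyl member's reaction energy is the lower of the two, by 1.4 kcal/mol.

The tert-butyl member has a reaction energy of -47.5 kcal/mol in a conductor-like polarizable continuum model of toluene, the allyl member one of -48.6 kcal/mol, so that the allyl member lies 1.1 kcal/mol lower.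

The allyl member's reaction energy less the tert-butyl member's equals the energy of an exchange on paper, in which the allyl member's reaction runs forwards and the tert-butyl member's backwards.

As the medium changes, the tert-butyl member's reaction energy shifts by +0.5 kcal/mol, the allyl member's by +0.8 kcal/mol; the difference reads -1.4 kcal/mol in the gas phase and -1.1 kcal/mol in the conductor-like model of toluene and so changes by 0.3 kcal/mol.

In this class, where 482 pairs of 461 reactions are counted, this change of medium shifts a reaction energy by 2.9 kcal/mol and the difference within a pair by 0.2 kcal/mol, median sizes; in eight pairs out of ten the difference changes by at most 0.5 kcal/mol; a lower member is named in the gas phase in 315 pairs; in the conductor-like model of toluene that member stays lower in 299, gives way in none, and the call is too close in 16; this pair was itself counted for the class.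

In the case of one more pair from this class, take the difference in the conductor-like model of toluene to be its value in the gas phase: within 0.5 kcal/mol of that value eight times out of ten; in 299 of the 315 ranked pairs the lower member stays the same; for a single reaction energy the median shift is 2.9 kcal/mol: at least twice a difference's 0.2 kcal/mol; whether the continuum model is right in itself, these counts do not say.

Carried over unchanged, this pair's difference would be off by 0.3 kcal/mol, within the 0.5 kcal/mol allowed; in the gas phase as in the conductor-like model of toluene, the lower reaction energy belongs to the allyl member.

How often such an estimate holds was counted on some computed cases of the class; for further cases it may hold less often.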